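In `[O-:7][N+:3]#[C:2]C(F)(F)F` the carbon C2 carries a trifluoromethyl group and is joined through N3 to the oxide oxygen O7. In `O=C1CCC[CH:9]=[C:4]1F` the alkene carbon C4 bears a fluorine and sits next to the ketone carbon of the six-membered ring, while C9 bears a hydrogen and a ring methylene. The product `O=C1CCC[C@H:9]2[O:7][N:3]=[C:2](C(F)(F)F)[C@@:4]12F` demands that C2-C4 forms and O7-C9 forms, which fuses a new ring onto the cyclohexanone and makes C4 a quaternary carbon.

The forecaster reasoned that the trifluoromethyl group would make the dipole a poorer donor toward an alkene already drained by fluorine and ketone, and that this mismatch should push the barrier up. It reasoned further that building a quaternary centre at C4 should add some cost. Against this the forecaster thought that the dipole would distort cheaply, so it expected an intermediate height. For the reaction energy the forecaster argued that two pi bonds would be traded for two sigma bonds, that the formal charge separation would vanish, and that fluorine should sit more comfortably on a saturated carbon.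

A convention comes before any energy: energies are given in electronic energy at ωB97M-V/def2-TZVP//B3LYP-D3(BJ)/def2-SVP in the gas phase, unless something else is named, and a barrier is counted from the separated molecules. For the saddle point, where the reacting atoms form a ring of five, the calculation finds a barrier in electronic energy above the separated molecules at ωB97M-V/def2-TZVP//B3LYP-D3(BJ)/def2-SVP in the gas phase that comes to 12.7 kcal/mol. On the height of this climb, the blind forecast of 13.0 kcal/mol for the barrier in electronic energy above the separated molecules at ωB97M-V/def2-TZVP//B3LYP-D3(BJ)/def2-SVP in the gas phase lies 0.3 kcal/mol over the calculated value and counts as a hit. The two sides of the equation are separated by a reaction energy of -50.3 kcal/mol in electronic energy between the separate, relaxed molecules of the two sides at ωB97M-V/def2-TZVP//B3LYP-D3(BJ)/def2-SVP in the gas phase. The blind forecast of -45.0 kcal/mol for the reaction energy in electronic energy between the separate, relaxed molecules of the two sides at ωB97M-V/def2-TZVP//B3LYP-D3(BJ)/def2-SVP in the gas phase lies 5.3 kcal/mol over the calculated value.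

The same saddle point can be referred to another starting point. The two partners form a complex on their approach, and from it the computed path shows a barrier in electronic energy above the complex of the two partners at ωB97M-V/def2-TZVP//B3LYP-D3(BJ)/def2-SVP in the gas phase that comes to 17.3 kcal/mol. At the level of the geometries, counted from the complex of the two partners the barrier in electronic energy at B3LYP-D3(BJ)/def2-SVP in the gas phase is 6.9 kcal/mol higher than counted from the separated molecules. The depth of the complex is no sharp number here: in a double-zeta basis close partners borrow each other's basis functions, and that lowers both the complex and the transition state by a few kcal/mol against the separated molecules.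

The level of theory is the remaining variable, and on the geometries optimised at B3LYP-D3(BJ)/def2-SVP, the saddle point's and those of the minima on both sides, the barrier in electronic energy above the separated molecules in the gas phase comes to 8.3 kcal/mol at B3LYP-D3(BJ)/def2-SVP, 15.8 kcal/mol at M06-2X/def2-TZVP, 13.2 kcal/mol at ωB97X-D/6-311+G(d,p) and 12.7 kcal/mol at ωB97M-V/def2-TZVP. Against the geometry's own level, going from B3LYP-D3(BJ)/def2-SVP to M06-2X/def2-TZVP//B3LYP-D3(BJ)/def2-SVP, in electronic energy in the gas phase, raises the barrier, counted from the separated molecules, by 7.5 kcal/mol. In the same comparison, going from B3LYP-D3(BJ)/def2-SVP to ωB97X-D/6-311+G(d,p)//B3LYP-D3(BJ)/def2-SVP, in electronic energy in the gas phase, raises the barrier, counted from the separated molecules, by 5.0 kcal/mol.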